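Question: in the step `C/C(C(F)F)=[C:5]1/[CH2:8][C:6](=O)[O:1]1>>CC(C(F)F)=[C:5]=[CH2:8].O=[C:6]=[O:1]`, which bonds change between the labelled atoms, and what barrier does the calculation give for it?

As drawn, from left to right, this step is a loss of carbon dioxide from a 4-alkylidene beta-lactone to an allene.

C5 carries an exocyclic double bond to a carbon that bears a methyl group and a difluoromethyl group. Next to C5 in the ring stand the methylene carbon C8 and the ring oxygen O1. C6 is the carbonyl carbon: it joins C8 to O1 and bears the carbonyl oxygen. The ring of the reactant is four-membered, with three carbons and one oxygen.

C8-C6 breaks, and O1-C5 breaks, so the ring comes apart into two molecules. C8-C5 rises to a double bond. C5 now bears two double bonds and no oxygen, and C8 is the methylene end of the allene. C6-O1 rises to a double bond, and C6 now bears two doubly bonded oxygens as the carbon of carbon dioxide.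

Counted from the reactant at its lowest located minimum: electronic energies, gas phase, geometries from B3LYP-D3(BJ)/def2-SVP throughout. -0.7 kcal/mol: by so much this step's barrier moves from B3LYP/def2-SVP, 50.3 kcal/mol, to B3LYP-D3(BJ)/def2-SVP, 49.6 kcal/mol. Of its class 60 steps are computed alike: for them that move has a median of -0.8 kcal/mol, and eight of ten lie between -1.4 kcal/mol and -0.4 kcal/mol: this step lies inside that span. For a next step computed alike expect the barrier at B3LYP-D3(BJ)/def2-SVP within 0.6 kcal/mol of its barrier at B3LYP/def2-SVP plus the class's median: it held in eight of ten or more of these steps. With nothing added this step's barrier at B3LYP/def2-SVP lies 0.7 kcal/mol from the one at B3LYP-D3(BJ)/def2-SVP; the class's median brings it to 49.5 kcal/mol, which is 0.1 kcal/mol off: within the allowance. This step belongs to the 60 steps counted.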